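The case pairs an unsaturated acid, `C[C:8]([C:6](O)=[O:1])=[CH2:4]`, with a small amidine, `[H]/N=[CH:9]/[NH2:7]`. In the acid, C8 carries a methyl group, the methylene carbon C4 through a double bond, and the carboxyl carbon C6. C6 in turn bears a hydroxyl group and the doubly bonded oxygen O1. In the amidine, C9 carries the hydrogen H9 and sits between an imine nitrogen and the amino nitrogen N7, which carries H7. The products are `C[CH:8]1[C:6](O)([OH:1])[CH2:4]1` and `N=[C:9]=[NH:7]`. Read off the drawings, C8-H9 forms, O1-H7 forms, and C6-C4 closes a ring of three carbon atoms. On the amidine side, C9-H9 breaks and N7-H7 breaks. C6-O1 drops to a single bond, C8-C4 drops to a single bond, and N7-C9 rises to a double bond. At the transition state the reacting atoms form a ring of eight atoms.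

From the structures alone, the forecaster pictured the event as a hydride shift from C9 to C8. It reasoned that this delivery would push electron density through the conjugated system onto O1, so that O1 should become basic enough to take H7 from N7, but the appeal to conjugation is mistaken: adding hydride at C8 saturates that carbon and leaves the density on C4, out of conjugation with the carbonyl group. The forecaster concluded that C8-H9 would change before C6-C4, and on the same mistaken premise it thought that C4 could attack C6 only once enol-like character had built up, though a saturated C8 allows no enol. The ring closure was expected at the end of the path, so the transition state should be late and the path should run in two stages, hydrogen transfers and then closure. For the barrier, the forecaster argued that a three-membered ring made from a former carbonyl carbon, the cleavage of a strong bond from carbon to hydrogen and the number of bonds changing at once would make it very high.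

Two conventions are needed to follow the computed path. For the energies, the level is B3LYP-D3(BJ)/def2-SVP in the gas phase and the energies are given in electronic energy, unless something else is named; a barrier is counted from the complex of the two partners. For the electronic descriptors, the charges are IAO charges and the bond orders are of Wiberg's kind, in the IAO basis.

The place to start is the reactant end of the path, where the question is how the two hydrogens stand between their old and new partners and how distant C4 is from C6. In the calculation, 1% into the stretch of the path in which the bonds change, the electronic energy at B3LYP-D3(BJ)/def2-SVP in the gas phase stands at 30.3 kcal/mol above the complex of the two partners; C8-H9 is 1.83 Å long (bond order 0.06), O1-H7 is 1.66 Å long (0.09), C6-C4 is 2.24 Å long (0.05), C9-H9 is 1.09 Å long (0.87), N7-H7 is 1.02 Å long (0.81).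

Where does the top of the path lie? According to the computed profile, the transition state comes at 44% of the stretch of the path in which the bonds change. The summit itself amounts to a barrier of 88.5 kcal/mol in electronic energy above the complex of the two partners at B3LYP-D3(BJ)/def2-SVP in the gas phase. A single-point energy on the same geometry yields a barrier of 98.9 kcal/mol in electronic energy above the complex of the two partners at ωB97M-V/def2-TZVP//B3LYP-D3(BJ)/def2-SVP in the gas phase. On the height, the blind forecast of 62.0 kcal/mol for the barrier in electronic energy above the complex of the two partners at B3LYP-D3(BJ)/def2-SVP in the gas phase came out 26.5 kcal/mol too low. The blind forecast that the transition state would be late holds: judged by how far the bond changes have come, the transition state is late.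

At the saddle point the hydrogen transfers can be set against the ring closure. For the hydrogen from carbon, C8-H9 is further along than C6-C4 at the transition state. For the hydrogen from nitrogen, at the transition state, O1-H7 is further along than C6-C4.

What remains to look at beyond the summit is the distance between C6 and C4 and what is left of the amidine's contacts to its two hydrogens. On the product side, 75% into the stretch of the path in which the bonds change, the electronic energy at B3LYP-D3(BJ)/def2-SVP in the gas phase stands at 70.6 kcal/mol above the complex of the two partners; C8-H9 is 1.10 Å long (bond order 0.89), O1-H7 is 0.99 Å long (0.70), C6-C4 is 1.86 Å long (0.73), C9-H9 is 1.89 Å long (0.04), N7-H7 is 1.61 Å long (0.16).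

Do the bonds change one by one or as a set? For the proton relay between nitrogen and oxygen, along the path N7-H7 and O1-H7 change together. Concerning the sequence of hydride transfer and closure, the blind forecast that C8-H9 would change before C6-C4 along the path has the numbers leaning its way: they put C8-H9 ahead, though not by enough on every measure for a firm call. With regard to the overall form of the profile, the forecast that the path would run in two stages does not hold: the path runs in one stage.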